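`CO/[CH:8]=[CH:3]\[O:1][CH2:7]/[CH:9]=[CH:6]/C>>CO[C@@H:8]([C@@H:6](C)[CH:9]=[CH2:7])[CH:3]=[O:1]`

`CC/[CH:8]=[CH:3]\[O:1][CH2:7]/[CH:9]=[CH:6]/C>>CC[C@@H:8]([C@@H:6](C)[CH:9]=[CH2:7])[CH:3]=[O:1]`

As drawn, from left to right, either reaction is a Claisen-type [3,3]-sigmatropic rearrangement of an allyl vinyl or allyl aryl ether, sulfide or amine.

The methoxy member and the ethyl member share one reacting frame, an allyl vinyl ether. Oxygen O1 links C3 to the methylene carbon C7. C3 is double-bonded to C8. C7 is bonded to C9, C9 is double-bonded to C6, and C6 carries a methyl group. In both reactions the new carbon-carbon bond C8-C6 forms and O1-C7 breaks. C3-O1 rises to a double bond, and C8-C3 drops to a single bond. On the allyl side, C7-C9 rises to a double bond, and C9-C6 drops to a single bond. The one group that is changed stands on C8: a methoxy group in the methoxy member, an ethyl group in the ethyl member. C8 is an atom that gains a bond. Each product is an aldehyde. Its C8 carries the changed group and is joined to C6, which holds the methyl group and a terminal vinyl group.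

The two barriers have one kind of zero: the reactant at its lowest located minimum; the energies in both media rest on the geometries optimised in the gas phase; the barriers are told in electronic energy, all of them at B3LYP-D3(BJ)/def2-SVP; which barrier is the lower is said only for gaps over 1.0 kcal/mol.

In the gas phase the barrier is 22.3 kcal/mol for the methoxy member and 25.7 kcal/mol for the ethyl member, a gap of 3.4 kcal/mol with the methoxy member as the lower.

The methoxy member's barrier stands at 21.9 kcal/mol and the ethyl member's at 24.5 kcal/mol in a conductor-like polarizable continuum model of acetonitrile, a gap of 2.6 kcal/mol with the methoxy member as the lower.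

The change from the gas phase to the conductor-like model of acetonitrile moves the methoxy member's barrier by -0.4 kcal/mol and the ethyl member's by -1.2 kcal/mol; the ethyl member's barrier less the methoxy member's makes a gap of +3.4 kcal/mol before the change and of +2.6 kcal/mol after, a move of 0.8 kcal/mol.

Among 1,479 counted pairs that 1,517 reactions of the class form, the median size of a barrier's move is 1.3 kcal/mol, that of a gap's move 0.4 kcal/mol; 1.0 kcal/mol or less holds for eight of ten gaps; counted over the 855 pairs whose gap is called in the gas phase: the same order in the conductor-like model of acetonitrile in 730, the other order in 1, too close to call in 124; this pair is one of those counted.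

As for a further pair of this class, what the gap is in the gas phase serves as the estimate in the conductor-like model of acetonitrile, and 1.0 kcal/mol is what eight of ten keep within; a single barrier is another matter: its median move, 1.3 kcal/mol, is at least twice the gap's, 0.4 kcal/mol; the 1.0 kcal/mol comes from the spread of the gaps' moves and holds nothing of the error of the continuum model.

Worked on this pair: a move of 0.8 kcal/mol, within the 1.0 kcal/mol that eight of ten keep; and the order stands: the lower barrier is the methoxy member's in the gas phase and in the conductor-like model of acetonitrile.

How often such an estimate holds was counted on some computed cases of the class; for further cases it may hold less often.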